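`C=[CH:8][CH:6](N)[NH:3][NH:7]C`

C8-H7, C6-C8 and N7-H7 are the bonds to make and break in `C=[CH:8][CH:6](N)[NH:3][NH:7]C>>C/[N:7]=[NH+:3]/[CH-:6]N.C=[CH2:8]`. Sorted by what happens to the bonds, this step stands with steps that start from one molecule, from a public data set, recomputed at one level, in which likewise a carbon-hydrogen bond forms, a carbon-carbon bond breaks, a hydrogen-nitrogen bond breaks and a nitrogen-nitrogen single bond becomes a double bond. For the class it counts which bonds change and which of them share an atom, nothing else in the molecule; no member has more than 10 non-hydrogen atoms. The starting material, `C=[CH:8][CH:6](N)[NH:3][NH:7]C`, is a small open-chain hydrazine. Its reacting atoms form a chain of C8, C6, N3 and N7, with H7 attached to N7 at one end of that chain and C8 at the other. N7 carries a methyl group and H7, and it is joined to N3, which carries one hydrogen. N3 is bonded to C6. C6 bears an amino group, one hydrogen, N3 and C8. C8 is the inner carbon of a vinyl group, with one hydrogen of its own and a double bond to the terminal methylene carbon. The one bond that forms is C8-H7. Two bonds break: C6-C8, which separates the vinyl group from C6, and N7-H7, which takes the hydrogen from N7. One molecule gives two. The vinyl group and H7 make up ethene, `C=C`. What is new in the other product, `C/[N:7]=[NH+:3]/[CH-:6]N`, is a double bond between N7 and N3, a formal positive charge on N3, and a formal negative charge on C6, which now has three bonded partners. Both barriers count from the minimum at the reactant end of the path, at B3LYP-D3(BJ)/def2-SVP, with geometries and harmonic frequencies of that level, as an ideal gas at 298.15 K and 1 atm; in this class one molecule passes through the saddle point. To reach a free energy of activation the electronic barrier is corrected for zero-point energy, for thermal enthalpy and, through minus the temperature times its change, for entropy. -4.6 kcal/mol: that is the correction of this step, whose barrier is 53.7 kcal/mol in electronic energy and 49.1 kcal/mol in free energy. Counted over 51 of the class's steps, the correction has a median of -5.5 kcal/mol; the middle four fifths reach from -6.5 kcal/mol to -4.6 kcal/mol; the step told here lies at the upper end of that range. A margin of 1.0 kcal/mol around the electronic barrier less 5.5 kcal/mol took in at least four in five of these steps: keep it for a further step. Here: 53.7 kcal/mol less 5.5 kcal/mol leaves 48.2 kcal/mol, against 49.1 kcal/mol computed: 0.9 kcal/mol apart, inside the margin. With the geometries unchanged, a better level, ωB97M-V/def2-TZVP, gives this step an electronic barrier of 62.7 kcal/mol.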